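Student: When this ring loses carbon dioxide, how high is the barrier, and how much does the number change from one level of theory to another?

Tutor: Take the bonds that have to change in `C[C:5]1=[C:3](c2ccoc2)[CH2:6][C:2](=O)[O:9][CH2:1]1>>C[C:5]([C:3](c1ccoc1)=[CH2:6])=[CH2:1].O=[C:2]=[O:9]`: C6-C2 and C1-O9 break, C6-C3, C5-C1 and O9-C2 each rise to a double bond, and C3-C5 drops to a single bond. Nothing new is joined here, since every change is either a break or a change of order. Now read the reactant. Its ring has six atoms: C5, C3, C6, C2, O9 and C1. C3 carries the furan ring, and C5 carries the methyl group. C2 leaves with O9 and its carbonyl oxygen, and those three atoms make up carbon dioxide. The four carbons C6, C3, C5 and C1 stay behind as a chain, and that chain is the diene, with its double bonds at C6-C3 and C5-C1.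

As drawn, from left to right, this step is a retro-hetero-Diels-Alder loss of carbon dioxide from a 3,6-dihydro-2-pyranone to a diene.

The saddle point and the minima on both sides were optimised at B3LYP-D3(BJ)/def2-SVP, and each other level we look at is a single point on those structures. So there are two questions to put to every level. How high is the saddle point above the reactant? And what does the overall change to the two products cost?

Let us begin with the energies from the optimisation itself. What follows is electronic energy at B3LYP-D3(BJ)/def2-SVP in the gas phase wherever nothing else is named, with each barrier counted from the reactant at its lowest located minimum. For this ring opening, the calculation has a barrier in electronic energy above the reactant at its lowest located minimum at B3LYP-D3(BJ)/def2-SVP in the gas phase that comes to 37.4 kcal/mol. The overall change to `C=C(C)C(=C)c1ccoc1` and `O=C=O` comes with a reaction energy of 5.8 kcal/mol in electronic energy between the separate, relaxed molecules of the two sides at B3LYP-D3(BJ)/def2-SVP in the gas phase.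

The next level to take has the same basis set. Here the ring opening has a barrier in electronic energy above the reactant at its lowest located minimum at B3LYP/def2-SVP//B3LYP-D3(BJ)/def2-SVP in the gas phase that comes to 38.9 kcal/mol. For the overall change, the answer is a reaction energy of 1.5 kcal/mol in electronic energy between the separate, relaxed molecules of the two sides at B3LYP/def2-SVP//B3LYP-D3(BJ)/def2-SVP in the gas phase. In electronic energy in the gas phase, the change from B3LYP-D3(BJ)/def2-SVP to B3LYP/def2-SVP//B3LYP-D3(BJ)/def2-SVP raises the barrier, counted from the reactant at its lowest located minimum, by 1.4 kcal/mol.

The last level differs in both functional and basis set. Put the same two questions to it. The ring opening now comes with a barrier in electronic energy above the reactant at its lowest located minimum at M06-2X/6-311+G(d,p)//B3LYP-D3(BJ)/def2-SVP in the gas phase that comes to 43.7 kcal/mol. The overall change is given as a reaction energy of 4.3 kcal/mol in electronic energy between the separate, relaxed molecules of the two sides at M06-2X/6-311+G(d,p)//B3LYP-D3(BJ)/def2-SVP in the gas phase. In electronic energy in the gas phase, the change from B3LYP-D3(BJ)/def2-SVP to M06-2X/6-311+G(d,p)//B3LYP-D3(BJ)/def2-SVP raises the barrier, counted from the reactant at its lowest located minimum, by 6.3 kcal/mol.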